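In `COc1cccc([C:6](=O)[O:1]/[CH:9]=[CH:4]\[CH:8]=[N:2]\C)c1>>COc1cccc([C:6](=O)[N:2](C)/[CH:8]=[CH:4]\[CH:9]=[O:1])c1`, the carbonyl carbon C6 carries a doubly bonded oxygen and a benzene ring with a methoxy group meta to it, and its third neighbour is O1. O1 links C6 to C9, the end of a chain of three carbons, C9, C4 and C8, each bearing one hydrogen. The reactant is an enol ester at one end of this chain and an imine at the other. C9 is doubly bonded to C4, and the two substituents on that double bond, O1 on C9 and C8 on C4, stand cis as drawn. C8 is the imine carbon, doubly bonded to N2, and N2 carries a methyl group and no hydrogen. The acyl group passes from oxygen to nitrogen: the new bond N2-C6 forms and O1-C6 breaks. Along the chain, C4-C9 drops to a single bond, C8-C4 rises to a double bond, N2-C8 drops to a single bond and C9-O1 rises to a double bond. In the product, N2 is an amide nitrogen bearing C6, and O1 is the aldehyde oxygen on C9.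

For this reaction's class there is a card (the numbers of one class's reactions, counted together), made from 36 reactions that we computed ourselves; as drawn, each is a 1,5-shift of an acyl group from oxygen to nitrogen; these reactions all start from a 3-(methylimino)prop-1-enyl carboxylate, carbonate, carbamate or thiocarbonate, a 3-(methylimino)prop-1-enyl acetate with a group at position 2, a 3-iminoprop-1-enyl acetate with a carbon group other than methyl on nitrogen, or a 3-(methylimino)prop-1-enyl carboxylate with methyl at position 1 (the carbon that bears oxygen) and a carbon group at position 3 (the imine carbon). The level is ωB97M-V/def2-TZVP//B3LYP-D3(BJ)/def2-SVP in the gas phase, the energies are electronic, and a barrier counts from the minimum at the reactant end of the path. With 10.2 kcal/mol as their median, eight of ten of the card's barriers fall between 7.3 kcal/mol and 15.5 kcal/mol. For a member left out, the estimate by the others' median lies 2.1 kcal/mol from its calculated barrier on the mean; it comes within two kcal/mol for 58% of the members. The other members' median gives this reaction 10.3 kcal/mol. 9.6 kcal/mol is the barrier from this reaction's own calculation. Held against the range that eight in ten of the card's barriers fill, this barrier lies inside it. The estimate stands 0.7 kcal/mol too high, which is smaller than the 2.1 kcal/mol that the card errs by on the mean. At the saddle point, in eight of ten of the card's reactions N2-C6 measures between 1.83 Å and 1.88 Å; the card's estimate is 1.84 Å, the calculated length 1.83 Å; in eight of ten of the card's reactions O1-C6 measures between 1.50 Å and 1.60 Å; the card's estimate is 1.55 Å, the calculated length 1.54 Å.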